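`Clc1ccc(C[C:6](c2cn(C3CCCCC3)nn2)=[O:8])c(Cl)c1.[FeH2:5]<-1<-2(<-[C-]#[O+])<-[P](C)(C)CC[NH:3]1CC[P:1]2(C)C`

A: Both sides of this step keep H5a on Fe5, and both keep the triazole with its cyclohexyl group and the dichlorobenzyl group on C6. Here is the step: `Clc1ccc(C[C:6](c2cn(C3CCCCC3)nn2)=[O:8])c(Cl)c1.[FeH2:5]<-1<-2(<-[C-]#[O+])<-[P](C)(C)CC[NH:3]1CC[P:1]2(C)C>>[FeH+:5]<-1<-2(<-[C-]#[O+])<-[NH:3](CC[P]2(C)C)CC[P:1]1(C)C.Clc1ccc(C[C@@H:6](c2cn(C3CCCCC3)nn2)[O-:8])c(Cl)c1`.

B: The step is the shift of a hydride from a pincer complex of iron to a carbonyl group, as far as the ion pair.

A: At the start Fe5 holds carbon monoxide and an amine pincer with two dimethylphosphino arms. The metal also holds H5a and H5b as hydrides, and N3 carries H3.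

B: OrbMol v2 (a neural network potential) produced both energies and geometries.

A: Which atoms change partners?

B: As drawn, C6-H5b forms while Fe5-H5b breaks. In the drawing, O8 goes from a double bond to C6 to a single bond with a minus charge, and Fe5 ends with a plus charge. C6 ends bonded to O8, the former H5b, the triazole and the dichlorobenzyl group, and the drawing marks it as a stereocentre.

A: The drawing leaves some matters open. Do the partners already meet at the outset? Does H5b part from Fe5 entirely? Does H3 follow it across to O8?

B: At the start the two molecules form a single complex. No bond lengths are given for the start and the end, as too few were checked.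

A: How far has H5b travelled at the top?

B: At the top C6-H5b comes to 1.65 Å, and Fe5-H5b reads 1.70 Å at the top.

A: Has O8 reached H3 by then?

B: At the top O8···H3 reads 1.84 Å, and N3-H3 measures 1.03 Å at the top. O8-C6 is 1.24 Å at the top.

A: And the metal's other contacts?

B: Fe5-N3 reads 2.06 Å at the top, and Fe5-P1 is 2.22 Å at the top. Fe5-H5a is 1.53 Å at the top.

A: What do we find at the finish?

B: At the end H5b still bridges to Fe5, though the drawing shows no bond. At the end H3 is still on N3 and holds O8, and the two ions lie together as a pair.

A: Which spin state runs through the path?

B: The complex was treated as a singlet throughout.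

A: OrbMol v2 was fitted to ωB97M-V/def2-TZVPD, and a small network trained at that level on similar steps corrected its electronic energies.

B: Electronic energies contain no zero-point energy, while a hydrogen moves in this step.

A: Numbers mean gas-phase electronic energy, measured from the starting form.

B: The path crosses a saddle point 8.2 kcal/mol above the start.

A: Only one starting conformer and arrangement of the partners was followed.

B: Counted from the start, the final form is 3.3 kcal/mol higher, and the ion pair sits behind a barrier that comes to 4.9 kcal/mol for the way back.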